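Look for the ring of five atoms in which the bonds change in `C=C[C:6]#[N+:9][O-:7].CN(C)[C:3]#[C:5]C>>C=C[c:6]1[n:9][o:7][c:5](C)[c:3]1N(C)C`: C6, N9 and O7 come from the nitrile oxide, C3 and C5 from the alkyne. As drawn, from left to right, this step is a 1,3-dipolar cycloaddition of a nitrile oxide to an alkyne. Two bonds form, C6-C3 and O7-C5. The drawn product carries a vinyl group on C6, the dimethylamino group on C3 and a methyl group on C5.

How high is the climb to the saddle point between the two ends? And how far does that one figure move when the kind of energy, the level of theory or the medium changes?

For a starting point, the level is ωB97M-V/def2-TZVP//B3LYP-D3(BJ)/def2-SVP in the gas phase, the energies are given in electronic energy and a barrier is counted from the complex of the two partners, unless something else is named. On that basis the calculation arrives at a barrier that comes to 27.5 kcal/mol in electronic energy above the complex of the two partners at ωB97M-V/def2-TZVP//B3LYP-D3(BJ)/def2-SVP in the gas phase.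

Now walk through the kinds of energy, with one saddle point throughout. Include zero-point energy and the computed figure is a barrier that comes to 27.3 kcal/mol in electronic energy with zero-point energy above the complex of the two partners at ωB97M-V/def2-TZVP//B3LYP-D3(BJ)/def2-SVP in the gas phase. As enthalpy, the same saddle point stands at a barrier that comes to 26.3 kcal/mol in enthalpy above the complex of the two partners at ωB97M-V/def2-TZVP//B3LYP-D3(BJ)/def2-SVP in the gas phase. The harmonic free energy gives a barrier that comes to 29.9 kcal/mol in free energy (harmonic, 1 atm) above the complex of the two partners at ωB97M-V/def2-TZVP//B3LYP-D3(BJ)/def2-SVP in the gas phase. Grimme's treatment of low modes gives each vibration an entropy between that of a harmonic oscillator and that of a free rotor, closer to the rotor the softer the vibration, while zero-point energy and enthalpy stay harmonic. That treatment yields a barrier that comes to 28.9 kcal/mol in free energy (low modes after Grimme, 1 atm) above the complex of the two partners at ωB97M-V/def2-TZVP//B3LYP-D3(BJ)/def2-SVP in the gas phase. The standard state is the last switch among the kinds of energy. The harmonic treatment then yields a barrier that comes to 29.9 kcal/mol in free energy (harmonic, 1 M) above the complex of the two partners at ωB97M-V/def2-TZVP//B3LYP-D3(BJ)/def2-SVP in the gas phase. Grimme's treatment then yields a barrier that comes to 28.9 kcal/mol in free energy (low modes after Grimme, 1 M) above the complex of the two partners at ωB97M-V/def2-TZVP//B3LYP-D3(BJ)/def2-SVP in the gas phase.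

Now the geometries stay put and only the level changes. With the saddle point and the minima on both sides kept as optimised at B3LYP-D3(BJ)/def2-SVP, the barrier in electronic energy above the complex of the two partners in the gas phase comes to 24.5 kcal/mol at B3LYP-D3(BJ)/def2-SVP, 22.5 kcal/mol at B3LYP-D3(BJ)/6-31G(d), 24.9 kcal/mol at PBE0-D3(BJ)/def2-SVP, 28.5 kcal/mol at ωB97X-D/6-311+G(d,p) and 27.5 kcal/mol at ωB97M-V/def2-TZVP. Each shift can also be read against the level of the geometry itself. First, set against B3LYP-D3(BJ)/def2-SVP, B3LYP-D3(BJ)/6-31G(d)//B3LYP-D3(BJ)/def2-SVP lowers the barrier, counted from the complex of the two partners, by 2.0 kcal/mol; both barriers are in electronic energy in the gas phase. Next, set against B3LYP-D3(BJ)/def2-SVP, PBE0-D3(BJ)/def2-SVP//B3LYP-D3(BJ)/def2-SVP moves the barrier, counted from the complex of the two partners, by 0.4 kcal/mol: the two values count as about the same; both barriers are in electronic energy in the gas phase. Then, set against B3LYP-D3(BJ)/def2-SVP, ωB97X-D/6-311+G(d,p)//B3LYP-D3(BJ)/def2-SVP raises the barrier, counted from the complex of the two partners, by 4.0 kcal/mol; both barriers are in electronic energy in the gas phase.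

Last comes the medium, with two solvents and two continuum models for each. Going from the gas phase to a conductor-like polarizable continuum model of toluene at B3LYP-D3(BJ)/def2-SVP, in electronic energy, moves the barrier, counted from the complex of the two partners, by 0.4 kcal/mol: the two values count as about the same. Beside it, going from the gas phase to the SMD (solvation model based on density) continuum model of toluene at B3LYP-D3(BJ)/def2-SVP, in electronic energy, raises the barrier, counted from the complex of the two partners, by 1.1 kcal/mol. In the second solvent, going from the gas phase to a conductor-like polarizable continuum model of acetonitrile at B3LYP-D3(BJ)/def2-SVP, in electronic energy, moves the barrier, counted from the complex of the two partners, by 0.9 kcal/mol: the two values count as about the same. Beside that, going from the gas phase to the SMD (solvation model based on density) continuum model of acetonitrile at B3LYP-D3(BJ)/def2-SVP, in electronic energy, raises the barrier, counted from the complex of the two partners, by 1.1 kcal/mol.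

Where does the step lead once both bonds are made? The step has a reaction energy that comes to -71.2 kcal/mol in electronic energy between the minima at the two ends of the path at B3LYP-D3(BJ)/def2-SVP in the gas phase. The step shows a reaction energy that comes to -78.3 kcal/mol in electronic energy between the minima at the two ends of the path at ωB97M-V/def2-TZVP//B3LYP-D3(BJ)/def2-SVP in the gas phase.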